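`C=C/[CH:8]=[N+:3](/C)[CH2-:7].CO[C:2]#[CH:6]>>C=C[C@H:8]1[N:3](C)[CH2:7][C:2](OC)=[CH:6]1`

`C=C/[CH:8]=[N+:3](/C)[CH2-:7].COC[C:2]#[CH:6]>>C=C[C@@H:8]1[N:3](C)[CH2:7][C:2](COC)=[CH:6]1`

The pair shown is made of two reactions of a single class: from left to right as drawn, a 1,3-dipolar cycloaddition of an azomethine ylide to an alkyne each time.

The single change between the two structures is the group on C2 of the alkyne: the methoxy member has a methoxy group there, the methoxymethyl member a methoxymethyl group. Two molecules stand on the left-hand side of each reaction. One is the ylide, a vinyl group on C8, C8 double-bonded to N3, a methyl group on N3, and a methylene end, C7, bonded to N3, with a plus charge drawn on N3 and a minus charge on C7. The other is the alkyne, with its triple bond between C2 and C6 and a hydrogen on C6. One molecule stands on the right-hand side: a ring of five atoms, C8, N3, C7, C2 and C6. In both members, the right-hand side has two bonds that the left-hand side lacks, C8-C6 and C7-C2. C8-N3 drops to a single bond, C6-C2 drops to a double bond, and the two formal charges are gone. The changed group stands on C2 on both sides, an atom whose bonds change. In the methoxy member, its oxygen is bonded directly to C2; in the methoxymethyl member, a methylene carbon stands between C2 and that oxygen.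

Gas phase and electronic energy are common to the four reaction energies; the same structures, those optimised at B3LYP-D3(BJ)/def2-SVP, are used at both levels; lower means further towards the negative; at 1.0 kcal/mol or less apart, two reaction energies are too close to call; both reaction energies are defined alike: the difference between the separate, relaxed molecules of the two sides, with the left-hand side subtracted.

At M06-2X/def2-TZVP the methoxy member shows a reaction energy of -86.8 kcal/mol, the methoxymethyl member one of -76.9 kcal/mol; the difference comes to 9.9 kcal/mol, and the lower value belongs to the methoxy member.

At ωB97M-V/def2-TZVP, -93.3 kcal/mol is computed as the reaction energy of the methoxy member, -83.3 kcal/mol as that of the methoxymethyl member; the two differ by 10.0 kcal/mol, with the methoxy member the lower.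

The methoxymethyl member's reaction energy less the methoxy member's equals the energy of an exchange on paper, in which the methoxymethyl member's reaction runs forwards and the methoxy member's backwards.

Putting ωB97M-V/def2-TZVP in place of M06-2X/def2-TZVP shifts the methoxy member's reaction energy by -6.5 kcal/mol and the methoxymethyl member's by -6.4 kcal/mol: the difference goes from +9.9 kcal/mol to +10.0 kcal/mol, a change of 0.1 kcal/mol.

For 545 pairs from 374 reactions of the class, by size, reaction energies shift by 5.4 kcal/mol in the median and differences change by 0.3 kcal/mol; eight in ten differences change by no more than 0.9 kcal/mol; a lower member can be named at M06-2X/def2-TZVP in 467 pairs: at ωB97M-V/def2-TZVP the same member is lower in 461, the other in none, and the call is too close in 6; that count includes this pair.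

Looking ahead to the next pair of this class, the difference at M06-2X/def2-TZVP serves as the estimate at ωB97M-V/def2-TZVP, to within 0.9 kcal/mol eight times out of ten; the ranking is kept in 461 of 467 ranked pairs; the 0.3 kcal/mol of a difference compares with 5.4 kcal/mol for a reaction energy on its own: at least double; the accuracy of either level is not what these counts test.

The rule, applied to this pair, misses by 0.1 kcal/mol, within the 0.9 kcal/mol allowed; at M06-2X/def2-TZVP as at ωB97M-V/def2-TZVP, the lower reaction energy belongs to the methoxy member.

How often such an estimate holds was counted on some computed cases of the class; for further cases it may hold less often.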